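Start with the bonds, and read them off the step itself: `CC1=CC(=O)C([C@@]2(C)[C@H](O)C[C:1](=[O:5])C2(C)C)=CC1=O.[FeH2:8]<-1<-2(<-[P:7](C)(CC[NH:9]2CC[P:6]1(C)C)C)<-[C-]#[O+]>>CC1=CC(=O)C([C@@]2(C)[C@H](O)C[C@H:1]([O-:5])C2(C)C)=CC1=O.[FeH+:8]<-1<-2(<-[NH:9](CC[P:6]1(C)C)CC[P:7]2(C)C)<-[C-]#[O+]`. As the drawing has it, C1-H8a forms while Fe8-H8a breaks. The source of energies and geometries is OrbMol v2 (a neural network potential).

Look first at the organic partner. You find C1 carrying O5 as a ketone inside a five-membered ring. That ring holds a hydroxyl group, a carbon with a pair of methyl groups next to C1, and a quaternary carbon bearing a methyl group and a six-membered quinone ring. The quinone ring carries a methyl group of its own. What happens here is the shift of a hydride from a pincer complex of iron to a carbonyl group, as far as the ion pair.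

What sits on the metal? In the starting complex Fe8 bears carbon monoxide and an amine pincer with two dimethylphosphino arms. Each arm runs from N9 through an ethylene bridge to a phosphorus, P6 on one side and P7 on the other, and each forms a five-membered ring with the iron. Fe8 carries H8a and H8b as well, and N9 keeps H9. In the drawn end, O5 bears a negative charge, Fe8 a positive one, C1 is a stereocentre, and H8b and the pincer stay on the iron.

The drawing leaves you some questions. Do the partners begin apart? At the start the two drawn molecules form one complex. Which spin state applies? All three points were computed with paired spins, as a singlet. What holds the charged partners at the end? The step ends at an ion pair, in which O5 is held by H9 on N9. Does H8a part from the iron altogether? At the end H8a still bridges to Fe8, though no bond is drawn.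

Turn now to the shape. Bond lengths at the start and the end are left out, as too few were checked. Take the travelling hydrogen first. C1-H8a is 1.60 Å at the top of the barrier, while at the top of the barrier Fe8-H8a is 1.65 Å. Then go to the carbonyl group and its partner on nitrogen. O5-C1 is 1.25 Å at the top of the barrier, and O5···H9 measures 1.96 Å at the top of the barrier. N9-H9 is 1.03 Å at the top of the barrier. Finish with the atoms that stay on the iron. Fe8-H8b is 1.55 Å at the top of the barrier. Fe8-N9 measures 2.08 Å at the top of the barrier, and Fe8-P6 is 2.20 Å at the top of the barrier. Fe8-P7 stands at 2.18 Å at the top of the barrier.

Now you can read the energies. OrbMol v2 was fitted to ωB97M-V/def2-TZVPD; a small network trained at that level on like steps corrected its electronic energies. The electronic energies hold no zero-point energy, while a hydrogen moves in this step. Gas-phase electronic energy is meant, measured from the starting form. The path passes through a saddle point 9.0 kcal/mol above the start. One arrangement and conformer of the partners was followed, and a lower one is not ruled out. The step ends 5.8 kcal/mol above its start, and that leaves you 3.2 kcal/mol for the reverse step.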